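`C[C:3]1(C)[C:9](=O)[O:5][C@@H:6]1c1ccccc1F`

C3-C9 and C6-O5 are the two bonds that have to break, and C3-C6 and O5-C9 each rise to a double bond, in the reaction `C[C:3]1(C)[C:9](=O)[O:5][C@@H:6]1c1ccccc1F>>C[C:3](C)=[CH:6]c1ccccc1F.O=[C:9]=[O:5]`. As drawn, from left to right, this step is a loss of carbon dioxide from a beta-lactone ([2+2] cycloreversion to an alkene).

In the reactant `C[C:3]1(C)[C:9](=O)[O:5][C@@H:6]1c1ccccc1F`, the atoms C3, C9, O5 and C6 form a four-membered ring. C3 carries two methyl groups, C9 is the carbonyl carbon, and C6 carries one hydrogen and a fluorophenyl ring with its fluorine ortho to C6. With C3-C9 and C6-O5 broken, the ring opens into two fragments. C3 remains bonded to C6 in the alkene `CC(C)=Cc1ccccc1F`, with the two methyl groups on one alkene carbon and the aryl ring on the other. C9 keeps its carbonyl oxygen and O5 and departs as carbon dioxide, `O=C=O`.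

The saddle point and the minima on both sides were optimised at B3LYP-D3(BJ)/def2-SVP in gas phase. Two other levels, B3LYP/6-31G(d) and M06-2X/6-31G(d), enter as single points on those geometries. Three questions are open. How high is the barrier at each level? What reaction energy does each level give? And how far does each single-point level stand from the geometry's own level?

Energies are given in electronic energy at B3LYP-D3(BJ)/def2-SVP in the gas phase, unless something else is named, and a barrier is counted from the reactant at its lowest located minimum. For the optimised saddle point, the calculation has a 38.5 kcal/mol barrier in electronic energy above the reactant at its lowest located minimum at B3LYP-D3(BJ)/def2-SVP in the gas phase. The first single point gives a 37.9 kcal/mol barrier in electronic energy above the reactant at its lowest located minimum at B3LYP/6-31G(d)//B3LYP-D3(BJ)/def2-SVP in the gas phase. The second single point gives a 48.1 kcal/mol barrier in electronic energy above the reactant at its lowest located minimum at M06-2X/6-31G(d)//B3LYP-D3(BJ)/def2-SVP in the gas phase.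

Now the two sides of the step: the lactone against the alkene and carbon dioxide. The computed balance of the step is a reaction energy in electronic energy between the separate, relaxed molecules of the two sides at B3LYP-D3(BJ)/def2-SVP in the gas phase that comes to -9.2 kcal/mol. With the first single point, the step has a reaction energy in electronic energy between the separate, relaxed molecules of the two sides at B3LYP/6-31G(d)//B3LYP-D3(BJ)/def2-SVP in the gas phase that comes to -13.4 kcal/mol. With the second single point, the step has a reaction energy in electronic energy between the separate, relaxed molecules of the two sides at M06-2X/6-31G(d)//B3LYP-D3(BJ)/def2-SVP in the gas phase that comes to -4.2 kcal/mol.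

How large is the shift in the barrier for each single-point level? Going from B3LYP-D3(BJ)/def2-SVP to B3LYP/6-31G(d)//B3LYP-D3(BJ)/def2-SVP, in electronic energy in the gas phase, moves the barrier, counted from the reactant at its lowest located minimum, by 0.6 kcal/mol, which counts as about the same. In the second case, going from B3LYP-D3(BJ)/def2-SVP to M06-2X/6-31G(d)//B3LYP-D3(BJ)/def2-SVP, in electronic energy in the gas phase, raises the barrier, counted from the reactant at its lowest located minimum, by 9.6 kcal/mol.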